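`C/[CH:9]=[CH:5]/[CH:4]=[CH2:2].CC1(C)CC(C)(C)[C:1]1=[S:8]>>CC1(C)CC(C)(C)[C:1]12[C@H:9](C)[CH:5]=[CH:4][CH2:2][S:8]2`

`N#C/[CH:9]=[CH:5]/[CH:4]=[CH2:2].CC1(C)CC(C)(C)[C:1]1=[S:8]>>CC1(C)CC(C)(C)[C:1]12[C@H:9](C#N)[CH:5]=[CH:4][CH2:2][S:8]2`

The two reactions drawn here belong to one class: read from left to right, each is a hetero-Diels-Alder reaction of a diene with a thiocarbonyl compound.

One group separates the two reactions: C9 of the diene bears a methyl group in the methyl member and a cyano group in the cyano member. Every other atom is common to both. The diene is an open chain of four carbons, C9, C5, C4 and C2, with the double bonds C9-C5 and C4-C2 joined through the single bond C5-C4. C2 is an unsubstituted methylene end, and C9 carries one hydrogen besides the varied group. The partner in both members is a cyclobutanethione, a four-membered ring with two methyl groups on each of the two ring carbons flanking the thiocarbonyl carbon. That carbon is C1, and its double bond runs to the sulfur atom S8.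

Two bonds form: C9-C1 and C2-S8. No bond breaks outright. C1-S8 drops to a single bond, C9-C5 drops to a single bond, C4-C2 drops to a single bond, and C5-C4 rises to a double bond. The varied group therefore stands directly on a bond-forming atom, C9, at the opposite end of the diene from C2.

Each product is a spiro compound: a six-membered ring holding one sulfur atom and one carbon-carbon double bond shares a single carbon with the four-membered ring. That shared carbon is C1, bonded in the product to S8 and to C9. C9 is now a stereocentre, drawn with one defined configuration, and it carries the methyl group or the cyano group.

At 1.0 kcal/mol or less a gap counts as too close to call; for either member a barrier is the height above the separated molecules; the energies in both media rest on the geometries optimised in the gas phase; the numbers compared are electronic energies at B3LYP-D3(BJ)/def2-SVP.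

For the methyl member the barrier in the gas phase is 17.4 kcal/mol, for the cyano member it is 12.8 kcal/mol: the two lie 4.6 kcal/mol apart, and the cyano member has the lower barrier.

In a conductor-like polarizable continuum model of acetonitrile, the methyl member has a barrier of 18.7 kcal/mol and the cyano member one of 14.7 kcal/mol; the gap is 4.0 kcal/mol, and the lower barrier is the cyano member's.

Set against the gas phase, the conductor-like model of acetonitrile moves the methyl member's barrier by +1.3 kcal/mol and the cyano member's by +1.9 kcal/mol; with its sign, as the cyano member's barrier less the methyl member's, the gap reads -4.6 kcal/mol and then -4.0 kcal/mol: a move of 0.6 kcal/mol.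

Among 80 counted pairs that 107 reactions of the class form, the same change of medium moves a barrier by 0.8 kcal/mol in the median and a pair's gap by 0.4 kcal/mol, sizes without sign; eight of ten gaps move by 0.7 kcal/mol or less; taken over the 57 pairs whose gap is called in the gas phase: the same order in the conductor-like model of acetonitrile in 55, the other order in none, too close to call in 2; this pair is one of those counted.

Turning to a further pair of the class, the gap in the gas phase stands for the gap in the conductor-like model of acetonitrile, give or take 0.7 kcal/mol in eight cases of ten; the barriers themselves move at least twice as far: 0.8 kcal/mol in the median against 0.4 kcal/mol; what is counted is what the change of medium does to a pair's gap, not the error of the continuum model.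

This pair's gap moves by 0.6 kcal/mol, within the allowance of 0.7 kcal/mol; the pair's order holds: the cyano member has the lower barrier in the gas phase and in the conductor-like model of acetonitrile.

How often such an estimate holds was counted on some computed cases of the class; for further cases it may hold less often.

The gas-phase barriers are better taken from ωB97M-V/def2-TZVP, which on the same geometries gives 23.4 kcal/mol for the methyl member and 19.8 kcal/mol for the cyano member.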